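`O=[N+]([O-])c1ccc(-c2ccc[n:1][c:6]2[N:7]=[N+:2]=[N-:4])cc1`

A: The azide group sits on C6, and C6 is bonded to the ring nitrogen N1. The other ring neighbour of C6 is a carbon that carries a nitrophenyl group. The starting material is `[N-]=[N+]=Nc1ncccc1-c1ccc([N+](=O)[O-])cc1`.

B: And what does the drawing ask for?

A: The whole change is `O=[N+]([O-])c1ccc(-c2ccc[n:1][c:6]2[N:7]=[N+:2]=[N-:4])cc1>>O=[N+]([O-])c1ccc(-c2ccc[n:1]3[n:4][n:2][n:7][c:6]23)cc1`. N1-N4 forms, and a new five-membered ring closes through N1, N4, N2, N7 and C6.

A: The step drawn here, read from left to right, is an azide-tetrazole ring closure.

B: What would one expect from the structures alone?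

A: The forecaster reasoned that the lone pair of N1 would attack the terminal azide nitrogen N4. It expected a pyridine nitrogen to be only a moderate nucleophile. The forecaster argued that the nitro group would pull electron density from the ring system and make the closure somewhat harder. Bending the azide should be the main cost of the step. The forecaster expected the new bond to be still long at the transition state.

B: Then the saddle point. How far apart are N1 and N4 there?

A: The optimised structure has a single imaginary frequency of 267i cm-1, with N1-N4 measuring 2.01 Å at the transition state. On this distance, the forecast of 1.95 Å for N1-N4 came out 0.06 Å too short, which counts as a hit. The closed ring has N1-N4 measuring 1.35 Å at the product end of the path.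

B: How far has each bond moved at the saddle point?

A: The bond orders are of Wiberg's kind, in the IAO basis and the charges are IAO charges, at B3LYP-D3(BJ)/def2-SVP. The saddle point carries a bond order of 0.42 for N1-N4 at the transition state, a bond order of 1.17 for C6-N7 and a bond order of 2.12 for N2-N4. N1-N4 has made 34% of its change in bond order.

B: Where does that place it on the path?

A: This is an early transition state, and the path runs in one stage.

B: How high is the climb?

A: One convention comes ahead of the energies: barriers are counted from the minimum at the reactant end of the path; unless something else is named they are given in electronic energy, in the gas phase, at ωB97M-V/def2-TZVP//B3LYP-D3(BJ)/def2-SVP. The calculation arrives at a barrier of 19.7 kcal/mol in electronic energy above the minimum at the reactant end of the path at ωB97M-V/def2-TZVP//B3LYP-D3(BJ)/def2-SVP in the gas phase. For the height, the blind forecast of 22.0 kcal/mol for the barrier in electronic energy above the minimum at the reactant end of the path at ωB97M-V/def2-TZVP//B3LYP-D3(BJ)/def2-SVP in the gas phase came out 2.3 kcal/mol too high.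

B: Does the choice of functional shift it?

A: The barrier in electronic energy above the minimum at the reactant end of the path in the gas phase, always with the saddle point and the minima on both sides as optimised at B3LYP-D3(BJ)/def2-SVP, comes to 19.5 kcal/mol at B3LYP-D3(BJ)/def2-SVP, 23.0 kcal/mol at M06-2X/def2-TZVP, 21.2 kcal/mol at ωB97X-D/def2-SVP, 21.3 kcal/mol at ωB97X-D/def2-TZVP and 19.7 kcal/mol at ωB97M-V/def2-TZVP.

B: And with a surrounding medium?

A: Going from the gas phase to the SMD (solvation model based on density) continuum model of acetonitrile at B3LYP-D3(BJ)/def2-SVP, in electronic energy, lowers the barrier, counted from the reactant at its lowest located minimum, by 1.6 kcal/mol. Going from the gas phase to a conductor-like polarizable continuum model of toluene at B3LYP-D3(BJ)/def2-SVP, in electronic energy, moves the barrier, counted from the reactant at its lowest located minimum, by 0.4 kcal/mol, which counts as about the same.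

B: Where does the step end?

A: The closure finishes with a reaction energy in electronic energy between the minima at the two ends of the path at ωB97M-V/def2-TZVP//B3LYP-D3(BJ)/def2-SVP in the gas phase that comes to -5.4 kcal/mol.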